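`C/[C:8]([N:2]=[N+:6]=[N-:4])=[N:9]\c1ccc(F)cc1`

All right, let us start with what stands on the board. C8 carries a methyl group and the azide chain through N2, and it is doubly bonded to N9. N9 carries the fluorophenyl group. N4 stands at the free end of the azide, beyond N6. We draw the step as `C/[C:8]([N:2]=[N+:6]=[N-:4])=[N:9]\c1ccc(F)cc1>>C[c:8]1[n:2][n:6][n:4][n:9]1-c1ccc(F)cc1`.

As drawn, from left to right, this step is an azide-tetrazole ring closure.

The new bond N9-N4 forms. The drawn product holds a five-membered ring with a methyl group and a fluorophenyl group on it.

From the structures one would expect the cost of the climb to lie in bending the azide. The forecaster reasoned that the fluorophenyl group would withdraw some density from the lone pair on N9 and raise the barrier. The forecaster judged the methyl group on C8 to be nearly neutral. The forecaster expected the step to run downhill. It reasoned that the ring would bring stabilisation and a new nitrogen-nitrogen sigma bond. The forecaster expected only the weaker pi components to be lost.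

So how high is the climb? What follows is electronic energy at ωB97M-V/def2-TZVP on geometries from B3LYP-D3(BJ)/def2-SVP in the gas phase wherever nothing else is named, with each barrier counted from the reactant at its lowest located minimum. The calculation finds a 14.8 kcal/mol barrier in electronic energy above the reactant at its lowest located minimum at ωB97M-V/def2-TZVP//B3LYP-D3(BJ)/def2-SVP in the gas phase. The blind forecast of 22.0 kcal/mol for the barrier in electronic energy above the reactant at its lowest located minimum at ωB97M-V/def2-TZVP//B3LYP-D3(BJ)/def2-SVP in the gas phase lies 7.2 kcal/mol over the calculated value.

Now we go through the kinds of energy at that saddle point, one at a time. First on our list stands a 14.3 kcal/mol barrier in electronic energy with zero-point energy above the reactant at its lowest located minimum at ωB97M-V/def2-TZVP//B3LYP-D3(BJ)/def2-SVP in the gas phase. Next comes a 13.8 kcal/mol barrier in enthalpy above the reactant at its lowest located minimum at ωB97M-V/def2-TZVP//B3LYP-D3(BJ)/def2-SVP in the gas phase. Then we write down a 15.0 kcal/mol barrier in free energy (harmonic, 1 atm) above the reactant at its lowest located minimum at ωB97M-V/def2-TZVP//B3LYP-D3(BJ)/def2-SVP in the gas phase.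

The treatment of low modes after Grimme gives each vibration an entropy between that of a harmonic oscillator and that of a free rotor, closer to the rotor the softer the vibration, and it leaves zero-point energy and enthalpy harmonic. With that treatment we have a 14.9 kcal/mol barrier in free energy (low modes after Grimme, 1 atm) above the reactant at its lowest located minimum at ωB97M-V/def2-TZVP//B3LYP-D3(BJ)/def2-SVP in the gas phase.

The standard state is the last thing to change here. The board now shows a 15.0 kcal/mol barrier in free energy (harmonic, 1 M) above the reactant at its lowest located minimum at ωB97M-V/def2-TZVP//B3LYP-D3(BJ)/def2-SVP in the gas phase. Beside it we put a 14.9 kcal/mol barrier in free energy (low modes after Grimme, 1 M) above the reactant at its lowest located minimum at ωB97M-V/def2-TZVP//B3LYP-D3(BJ)/def2-SVP in the gas phase.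

Now the geometries stay put and the level changes. The barrier in electronic energy above the reactant at its lowest located minimum in the gas phase, always with the saddle point and the minima on both sides as optimised at B3LYP-D3(BJ)/def2-SVP, comes to 14.1 kcal/mol at B3LYP-D3(BJ)/def2-SVP, 12.9 kcal/mol at B3LYP/6-31G(d), 12.1 kcal/mol at B3LYP-D3(BJ)/6-31G(d), 16.7 kcal/mol at M06-2X/6-311+G(d,p) and 14.8 kcal/mol at ωB97M-V/def2-TZVP. Taking the geometry's own level as our reference, in electronic energy in the gas phase, the change from B3LYP-D3(BJ)/def2-SVP to B3LYP/6-31G(d)//B3LYP-D3(BJ)/def2-SVP lowers the barrier, counted from the reactant at its lowest located minimum, by 1.3 kcal/mol. With the same reference, in electronic energy in the gas phase, the change from B3LYP-D3(BJ)/def2-SVP to B3LYP-D3(BJ)/6-31G(d)//B3LYP-D3(BJ)/def2-SVP lowers the barrier, counted from the reactant at its lowest located minimum, by 2.0 kcal/mol. In electronic energy in the gas phase, the change from B3LYP-D3(BJ)/def2-SVP to M06-2X/6-311+G(d,p)//B3LYP-D3(BJ)/def2-SVP raises the barrier, counted from the reactant at its lowest located minimum, by 2.6 kcal/mol.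

That leaves the ring itself. The path ends on a reaction energy of -11.7 kcal/mol in electronic energy between the minima at the two ends of the path at B3LYP-D3(BJ)/def2-SVP in the gas phase. Next we write a reaction energy of -18.0 kcal/mol in electronic energy between the minima at the two ends of the path at ωB97M-V/def2-TZVP//B3LYP-D3(BJ)/def2-SVP in the gas phase. The step closes with a reaction energy of -18.0 kcal/mol in electronic energy between the separate, relaxed molecules of the two sides at ωB97M-V/def2-TZVP//B3LYP-D3(BJ)/def2-SVP in the gas phase. The blind forecast of -15.0 kcal/mol for the reaction energy in electronic energy between the separate, relaxed molecules of the two sides at ωB97M-V/def2-TZVP//B3LYP-D3(BJ)/def2-SVP in the gas phase lies 3.0 kcal/mol over the calculated value.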